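The trifluoromethyl member: `[CH2:4]=[N+:3]=[N-:7].FC(F)(F)[C:9]#[N:8]>>FC(F)(F)[C:9]1=[N:8][N:7]=[N:3][CH2:4]1`. The 3,5-difluorophenyl member: `[CH2:4]=[N+:3]=[N-:7].Fc1cc(F)cc([C:9]#[N:8])c1>>Fc1cc(F)cc([C:9]2=[N:8][N:7]=[N:3][CH2:4]2)c1`. One class holds both reactions shown: taken from left to right as drawn, either one is a 1,3-dipolar cycloaddition of a diazo compound to a cyano group.

Both reactions have one and the same diazo compound on the left-hand side, `[CH2:4]=[N+:3]=[N-:7]`: the methylene carbon C4 is joined to N3, N3 is joined to the terminal N7, and N3 and N7 carry positive and negative formal charges. Beside it stands a cyano compound with a triple bond between C9 and N8. The right-hand side of each member is a single molecule without formal charges, with a five-membered ring of C4, N3, N7, N8 and C9. Two bonds appear there that the left-hand side lacks: C4-C9 forms between the methylene carbon and the cyano carbon, and N7-N8 forms between the terminal nitrogen and the cyano nitrogen. No pair of labelled atoms comes apart. What is gone is the second bond of C4-N3, which drops to a single bond, and the third bond of C9-N8, which is a double bond on the right-hand side. The one group changed is the group on C9, an atom whose bonds change, and it stands there on both sides. In the trifluoromethyl member, the carbon bearing three fluorine atoms is bonded to C9. In the 3,5-difluorophenyl member, a carbon of the six-membered ring is bonded to C9, and the fluorine atoms stand at ring positions three and five, counted from that carbon. On the right-hand side, C9 is the ring atom bonded to C4 and N8.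

Neither the kind of energy nor the medium changes: each number is an electronic reaction energy in the gas phase; right-hand side less left-hand side, taken between the separate, relaxed molecules of the two sides: that is either member's reaction energy; lower means further towards the negative; at 1.0 kcal/mol or less apart, two reaction energies are too close to call; the same structures, those optimised at B3LYP-D3(BJ)/def2-SVP, are used at both levels. At B3LYP-D3(BJ)/def2-SVP, -18.9 kcal/mol is computed as the reaction energy of the trifluoromethyl member, -14.7 kcal/mol as that of the 3,5-difluorophenyl member: a difference of 4.2 kcal/mol, and the trifluoromethyl member lies lower. The trifluoromethyl member's reaction energy at ωB97M-V/def2-TZVP amounts to -22.9 kcal/mol, the 3,5-difluorophenyl member's to -17.6 kcal/mol: a difference of 5.3 kcal/mol, and the trifluoromethyl member lies lower. On paper, the 3,5-difluorophenyl member's reaction forwards and the trifluoromethyl member's backwards add up to an exchange, whose energy is the 3,5-difluorophenyl member's reaction energy less the trifluoromethyl member's. As the level changes, the trifluoromethyl member's reaction energy shifts by -4.0 kcal/mol, the 3,5-difluorophenyl member's by -2.9 kcal/mol; the difference between the two changes by 1.1 kcal/mol, from +4.2 kcal/mol to +5.3 kcal/mol. In this class, where 50 pairs of 40 reactions are counted, a pair's difference changes by a median of 0.5 kcal/mol, against 2.4 kcal/mol for a reaction energy alone, both as sizes; in eight pairs out of ten the change is 1.0 kcal/mol or less; ranking is possible at B3LYP-D3(BJ)/def2-SVP for 41 pairs: at ωB97M-V/def2-TZVP the ranking comes out the same in 36, opposite in none, too close to call in 5; the pairs counted for the class include this pair. In the case of one more pair from this class, estimate the difference at ωB97M-V/def2-TZVP by the one at B3LYP-D3(BJ)/def2-SVP; eight times out of ten the two lie within 1.0 kcal/mol; the ranking is kept in 36 of 41 ranked pairs; for a single reaction energy the median shift is 2.4 kcal/mol: at least twice a difference's 0.5 kcal/mol; agreement between the two settings is counted; the accuracy of either level is a separate matter. This pair: a change of 1.1 kcal/mol in the difference, outside the 1.0 kcal/mol that covers eight pairs in ten; the ranking is the same both times: the trifluoromethyl member lies lower at B3LYP-D3(BJ)/def2-SVP and at ωB97M-V/def2-TZVP.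

How often such an estimate holds was counted on some computed cases of the class; for further cases it may hold less often.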